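Student: When the 2-pyridyl group on the alkyne gives way to an ethoxycarbonyl group, what happens to the barrier and to the transition state?

Tutor: Let us start with what stays the same. In both reactions the same molecule, `CC(=O)C=[N+]=[N-]`, meets a terminal alkyne, and the reacting atoms carry the same labels. Here is the reaction as drawn for the 2-pyridyl member: `CC(=O)[CH:4]=[N+:3]=[N-:1].c1ccc(C[C:9]#[CH:8])nc1>>CC(=O)[C@H:4]1[N:3]=[N:1][CH:8]=[C:9]1Cc1ccccn1`. Read the labels along the drawing. C8 is the terminal carbon of the alkyne and C9 is its neighbour. C4 bonds to C9 and N1 bonds to C8, so two bonds form and a ring of five atoms closes: C4, N3, N1, C8 and C9. C4-N3 drops to a single bond, and C8-C9 drops from a triple to a double bond. The acetyl group on C4 stays in place.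

Now the one change. The 2-pyridyl member starts from `[CH:8]#[C:9]Cc1ccccn1`, the ethoxycarbonyl member from `[CH:8]#[C:9]CC(=O)OCC`. In each, the varied group stands on a methylene carbon, and that methylene carbon is bonded to C9. The group itself sits on no atom that gains or loses a bond; the methylene carbon lies between it and C9. What does a change at that position do to the barrier? And what does it do to the two new bonds?

Take the energy to begin with. The level is ωB97M-V/def2-TZVP//B3LYP-D3(BJ)/def2-SVP in the gas phase, the energies are given in electronic energy and a barrier is counted from the separated molecules, unless something else is named. In the calculation, going from the ethoxycarbonyl member to the 2-pyridyl member raises the barrier in electronic energy above the separated molecules at ωB97M-V/def2-TZVP//B3LYP-D3(BJ)/def2-SVP in the gas phase by 2.9 kcal/mol, from 16.0 kcal/mol to 18.9 kcal/mol.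

Next, look at the transition state of each member. In each, the reacting atoms form a ring of five atoms, and the non-reacting carbonyl group on C4 is s-trans. C9 carries the methylene carbon, so the bond to ask about is C4-C9, and then N1-C8 at the other end of the alkyne. How long is each, and how far has each come? The bond orders are of Wiberg's kind, in the IAO basis, at B3LYP-D3(BJ)/def2-SVP. The two members are about the same in the C4-C9 distance, the N1-C8 distance, the mean share of their change in bond order that the two forming bonds have made and the synchronicity, all at the transition state. Between the two new bonds of one member, at the transition state of the ethoxycarbonyl member, C4-C9 and N1-C8 are about equally far along. As for the place of the saddle point on the path, the transition state is early in both members.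

Where does each step end? In the computed energies, the reaction energy in electronic energy between the separate, relaxed molecules of the two sides at ωB97M-V/def2-TZVP//B3LYP-D3(BJ)/def2-SVP in the gas phase for the 2-pyridyl member, -50.2 kcal/mol, is higher than that for the ethoxycarbonyl member, -53.2 kcal/mol.

Back to the barriers for a closing look: the barrier in electronic energy above the separated molecules at B3LYP-D3(BJ)/def2-SVP in the gas phase for the 2-pyridyl member, 13.0 kcal/mol, is higher than that for the ethoxycarbonyl member, 10.9 kcal/mol.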